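Consider first the groups on the reacting atoms in `COC(OC)[C@@:8]1(C)[CH2:1][O:9][C:2]1=O>>COC(OC)[C:8](C)=[CH2:1].O=[C:2]=[O:9]`. The reactant holds a four-membered ring. C8 carries a methyl group and a dimethoxymethyl group, and it is bonded in the ring to C1 and C2. C1 is a methylene carbon bonded to the ring oxygen O9. C2 is the carbonyl carbon, also bonded to O9. C8-C2 and C1-O9 break, C8-C1 rises to a double bond, and O9-C2 rises to a double bond. The step drawn here, read from left to right, is a loss of carbon dioxide from a beta-lactone ([2+2] cycloreversion to an alkene).

The forecaster expected a somewhat polarised transition state, with positive character on C8 and negative character on the departing oxygen. It reasoned that the methyl group would stabilise that positive character and lower the barrier. It thought the dimethoxymethyl group would withdraw electrons through its two oxygen atoms, and it thought one oxygen lone pair might donate weakly in return. The forecaster reasoned that forming carbon dioxide and the alkene would make the step clearly exothermic even in electronic energy.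

Barriers are counted from the reactant at its lowest located minimum; unless something else is named they are given in electronic energy, in the gas phase, at ωB97M-V/def2-TZVP//B3LYP-D3(BJ)/def2-SVP. For this saddle point the calculation gives a barrier of 43.0 kcal/mol in electronic energy above the reactant at its lowest located minimum at ωB97M-V/def2-TZVP//B3LYP-D3(BJ)/def2-SVP in the gas phase. The blind forecast of 33.0 kcal/mol for the barrier in electronic energy above the reactant at its lowest located minimum at ωB97M-V/def2-TZVP//B3LYP-D3(BJ)/def2-SVP in the gas phase lies 10.0 kcal/mol under the calculated value.

The thermal terms can now be brought in, one kind of energy at a time. The first correction brings a barrier of 40.3 kcal/mol in electronic energy with zero-point energy above the reactant at its lowest located minimum at ωB97M-V/def2-TZVP//B3LYP-D3(BJ)/def2-SVP in the gas phase. Next stands a barrier of 40.6 kcal/mol in enthalpy above the reactant at its lowest located minimum at ωB97M-V/def2-TZVP//B3LYP-D3(BJ)/def2-SVP in the gas phase. Then comes a barrier of 40.0 kcal/mol in free energy (harmonic, 1 atm) above the reactant at its lowest located minimum at ωB97M-V/def2-TZVP//B3LYP-D3(BJ)/def2-SVP in the gas phase.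

The treatment of low modes after Grimme places each vibration's entropy between that of a harmonic oscillator and that of a free rotor, closer to the rotor the softer the vibration, while zero-point energy and enthalpy stay harmonic. With that treatment the figure is a barrier of 40.1 kcal/mol in free energy (low modes after Grimme, 1 atm) above the reactant at its lowest located minimum at ωB97M-V/def2-TZVP//B3LYP-D3(BJ)/def2-SVP in the gas phase. The standard state comes last, with a barrier of 40.0 kcal/mol in free energy (harmonic, 1 M) above the reactant at its lowest located minimum at ωB97M-V/def2-TZVP//B3LYP-D3(BJ)/def2-SVP in the gas phase and a barrier of 40.1 kcal/mol in free energy (low modes after Grimme, 1 M) above the reactant at its lowest located minimum at ωB97M-V/def2-TZVP//B3LYP-D3(BJ)/def2-SVP in the gas phase.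

The same corrections can also be read as shifts on the level used for the geometries. Going from electronic energy to electronic energy with zero-point energy at B3LYP-D3(BJ)/def2-SVP in the gas phase lowers the barrier, counted from the reactant at its lowest located minimum, by 2.7 kcal/mol. Going from electronic energy to free energy (harmonic, 1 atm) at B3LYP-D3(BJ)/def2-SVP in the gas phase lowers the barrier, counted from the reactant at its lowest located minimum, by 3.0 kcal/mol.

The barrier can also be followed across levels while the structures stay fixed. On the geometries optimised at B3LYP-D3(BJ)/def2-SVP, the saddle point's and those of the minima on both sides, the barrier in electronic energy above the reactant at its lowest located minimum in the gas phase comes to 38.7 kcal/mol at B3LYP-D3(BJ)/def2-SVP, 38.1 kcal/mol at B3LYP-D3(BJ)/6-31G(d), 36.2 kcal/mol at B3LYP-D3(BJ)/def2-TZVP, 43.0 kcal/mol at ωB97X-D/def2-TZVP and 43.0 kcal/mol at ωB97M-V/def2-TZVP. Each of these can be set against the level of the geometries. In electronic energy in the gas phase, the change from B3LYP-D3(BJ)/def2-SVP to B3LYP-D3(BJ)/6-31G(d)//B3LYP-D3(BJ)/def2-SVP moves the barrier, counted from the reactant at its lowest located minimum, by 0.6 kcal/mol, which counts as about the same. Next, in electronic energy in the gas phase, the change from B3LYP-D3(BJ)/def2-SVP to B3LYP-D3(BJ)/def2-TZVP//B3LYP-D3(BJ)/def2-SVP lowers the barrier, counted from the reactant at its lowest located minimum, by 2.5 kcal/mol. Finally, in electronic energy in the gas phase, the change from B3LYP-D3(BJ)/def2-SVP to ωB97X-D/def2-TZVP//B3LYP-D3(BJ)/def2-SVP raises the barrier, counted from the reactant at its lowest located minimum, by 4.3 kcal/mol.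

What remains is where the step leads. The path ends with a -16.2 kcal/mol reaction energy in electronic energy between the minima at the two ends of the path at B3LYP-D3(BJ)/def2-SVP in the gas phase. Beside it stands a -14.0 kcal/mol reaction energy in electronic energy between the minima at the two ends of the path at ωB97M-V/def2-TZVP//B3LYP-D3(BJ)/def2-SVP in the gas phase. A third figure is a -9.4 kcal/mol reaction energy in electronic energy between the separate, relaxed molecules of the two sides at ωB97M-V/def2-TZVP//B3LYP-D3(BJ)/def2-SVP in the gas phase. The blind forecast of -20.0 kcal/mol for the reaction energy in electronic energy between the separate, relaxed molecules of the two sides at ωB97M-V/def2-TZVP//B3LYP-D3(BJ)/def2-SVP in the gas phase lies 10.6 kcal/mol under the calculated value.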